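`CCC1(CC)C[CH:8]([S@@:6](C)=[O:4])[CH2:9]1`

The reactant is built on a four-membered carbon ring, and one ring carbon bears two ethyl groups. C8 carries the sulfinyl group, whose sulfur S6 holds a methyl group and the oxygen O4. Its ring neighbour C9 is a methylene carbon that bears H9 and joins the diethyl-substituted carbon. The reaction as drawn is `CCC1(CC)C[CH:8]([S@@:6](C)=[O:4])[CH2:9]1>>CCC1(CC)C[CH:8]=[CH:9]1.C[S:6][OH:4]`. H9-O4 forms, H9-C9 and C8-S6 break, S6-O4 drops to a single bond, and C9-C8 rises to a double bond. The step drawn here, read from left to right, is a sulfoxide syn elimination.

What should such a change cost? The forecaster thought that the ring would hold the hydrogen on C9 and the sulfinyl group on C8 close together. That closeness should spare the step a conformational penalty. The forecaster reasoned that forcing a double bond into a four-membered ring would add a cost of its own. The forecaster expected that cost to be felt partly at the transition state and to outweigh the help. It reasoned that a pi bond in such a ring and an oxygen-hydrogen bond would fail to repay the loss of a carbon-sulfur and a carbon-hydrogen bond. The reaction should therefore be clearly uphill in electronic energy.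

For the numbers that follow, unless the sentence names something else, read every energy as electronic energy at ωB97M-V/def2-TZVP on geometries from B3LYP-D3(BJ)/def2-SVP in the gas phase and every barrier as measured from the reactant at its lowest located minimum. The calculation gives a 41.2 kcal/mol barrier in electronic energy above the reactant at its lowest located minimum at ωB97M-V/def2-TZVP//B3LYP-D3(BJ)/def2-SVP in the gas phase. On the height of this climb, the blind forecast of 31.0 kcal/mol for the barrier in electronic energy above the reactant at its lowest located minimum at ωB97M-V/def2-TZVP//B3LYP-D3(BJ)/def2-SVP in the gas phase was 10.2 kcal/mol too low.

The same saddle point can be quoted in other kinds of energy. The first correction yields a 36.9 kcal/mol barrier in electronic energy with zero-point energy above the reactant at its lowest located minimum at ωB97M-V/def2-TZVP//B3LYP-D3(BJ)/def2-SVP in the gas phase. The enthalpy of activation is the enthalpy difference between the transition state and the reactant, which adds the thermal energy of motion to the zero-point-corrected electronic energy. On that scale the saddle point stands at a 36.9 kcal/mol barrier in enthalpy above the reactant at its lowest located minimum at ωB97M-V/def2-TZVP//B3LYP-D3(BJ)/def2-SVP in the gas phase. Next in line comes a 37.0 kcal/mol barrier in free energy (harmonic, 1 atm) above the reactant at its lowest located minimum at ωB97M-V/def2-TZVP//B3LYP-D3(BJ)/def2-SVP in the gas phase. The treatment of the low modes brings a 36.7 kcal/mol barrier in free energy (low modes after Grimme, 1 atm) above the reactant at its lowest located minimum at ωB97M-V/def2-TZVP//B3LYP-D3(BJ)/def2-SVP in the gas phase. A change of standard state then gives a 37.0 kcal/mol barrier in free energy (harmonic, 1 M) above the reactant at its lowest located minimum at ωB97M-V/def2-TZVP//B3LYP-D3(BJ)/def2-SVP in the gas phase. With both changes in place, the step has a 36.7 kcal/mol barrier in free energy (low modes after Grimme, 1 M) above the reactant at its lowest located minimum at ωB97M-V/def2-TZVP//B3LYP-D3(BJ)/def2-SVP in the gas phase.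

The count may also begin elsewhere, since the path has a minimum of its own at its reactant end. From there the calculation has a 41.2 kcal/mol barrier in electronic energy above the minimum at the reactant end of the path at ωB97M-V/def2-TZVP//B3LYP-D3(BJ)/def2-SVP in the gas phase.

The step leads to a reaction energy that comes to 11.1 kcal/mol in electronic energy between the minima at the two ends of the path at B3LYP-D3(BJ)/def2-SVP in the gas phase. The calculation also has a reaction energy that comes to 20.5 kcal/mol in electronic energy between the minima at the two ends of the path at ωB97M-V/def2-TZVP//B3LYP-D3(BJ)/def2-SVP in the gas phase. The products stand at a reaction energy that comes to 26.6 kcal/mol in electronic energy between the separate, relaxed molecules of the two sides at ωB97M-V/def2-TZVP//B3LYP-D3(BJ)/def2-SVP in the gas phase. The blind forecast of 12.0 kcal/mol for the reaction energy in electronic energy between the separate, relaxed molecules of the two sides at ωB97M-V/def2-TZVP//B3LYP-D3(BJ)/def2-SVP in the gas phase was 14.6 kcal/mol too low.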